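At the top of the climb in this step, how does the silicon stand between its old carbon and its new one: `CC/[CH:4]=[CH:7]/[CH2:2][SiH2:5]C>>CC[C@@H:4]([CH:7]=[CH2:2])[SiH2:5]C`? As drawn, from left to right, this step is a 1,3-silyl shift of an allylsilane.

Start with the drawing. In the reactant, Si5 carries a methyl group and two hydrogens and sits on the methylene carbon C2. C2 is joined to C7, and C7 is double-bonded to C4, which bears the ethyl group. On the product side, Si5 sits on C4. So Si5-C4 forms and Si5-C2 breaks, while C7-C4 drops to a single bond and C2-C7 rises to a double bond. The methyl group and the two hydrogens stay on silicon throughout.

That leaves several questions. How far is the silicon from each carbon at the saddle point? Which of the two silicon-carbon bonds has come further? What happens to the charge on silicon? How high is the barrier, and where does the step end?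

The optimised saddle point has Si5-C4 at 2.32 Å and Si5-C2 at 2.34 Å at the transition state. For scale, the ends of the path have Si5-C2 at 1.90 Å at the reactant end of the path and Si5-C4 at 1.91 Å at the product end of the path. Now for how far each bond has come: by bond order is meant the Wiberg bond order in the IAO basis, by charge the IAO charge, at B3LYP-D3(BJ)/def2-SVP. At the saddle point the two silicon contacts are Si5-C4 with a bond order of 0.27 at the transition state and Si5-C2 with a bond order of 0.26, and the three-carbon chain has C2-C7 with a bond order of 1.28 and C7-C4 with a bond order of 1.29. Si5-C4 has covered 29% of the way to its product bond order, and Si5-C2 has covered 73% of the way to its product bond order. Si5-C2 is further along than Si5-C4 at the transition state. On average the two forming and breaking bonds stand at 51% of their change in bond order at the transition state, and this is a central transition state. The path runs in one stage.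

On the silicon itself, the reactant end has 0.80 e on Si5 at the reactant end of the path, and the saddle point has 0.89 e on Si5 at the transition state.

Now the height of the climb. Barriers are counted from the reactant at its lowest located minimum; unless something else is named they are given in electronic energy, in the gas phase, at PBE0-D3(BJ)/def2-SVP//B3LYP-D3(BJ)/def2-SVP. For this shift the calculation gives a barrier of 47.5 kcal/mol in electronic energy above the reactant at its lowest located minimum at PBE0-D3(BJ)/def2-SVP//B3LYP-D3(BJ)/def2-SVP in the gas phase. What does a solvent model do to that climb? Going from the gas phase to the SMD (solvation model based on density) continuum model of acetonitrile at B3LYP-D3(BJ)/def2-SVP, in electronic energy, moves the barrier, counted from the reactant at its lowest located minimum, by 0.4 kcal/mol, which counts as about the same. The step ends with a 3.3 kcal/mol reaction energy in electronic energy between the separate, relaxed molecules of the two sides at PBE0-D3(BJ)/def2-SVP//B3LYP-D3(BJ)/def2-SVP in the gas phase.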